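`CN1CCN(c2oc3ccc(Cl)cc3c(=O)c2[CH:1]=[O:9])CC1.[FeH2:3]<-1<-2(<-[P:7](CC[NH:5]2CC[P:6]1(C(C)C)C(C)C)(C(C)C)C(C)C)<-[C-]#[O+]`

The groups next to the metal open this case: the hydrides H3a and H3b on Fe3, the phosphorus atoms P6 and P7, and the nitrogen N5, which carries H5 and is joined to each phosphorus atom by an ethylene bridge. The step, with a chromone aldehyde as the partner, reads as follows: `CN1CCN(c2oc3ccc(Cl)cc3c(=O)c2[CH:1]=[O:9])CC1.[FeH2:3]<-1<-2(<-[P:7](CC[NH:5]2CC[P:6]1(C(C)C)C(C)C)(C(C)C)C(C)C)<-[C-]#[O+]>>CN1CCN(c2oc3ccc(Cl)cc3c(=O)c2[CH2:1][O-:9])CC1.[FeH+:3]<-1<-2(<-[P:7](C(C)C)(C(C)C)CC[NH:5]2CC[P:6]1(C(C)C)C(C)C)<-[C-]#[O+]`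

In the starting complex Fe3 holds carbon monoxide and an amine pincer with two diisopropylphosphino arms. What happens here is the shift of a hydride from a pincer complex of iron to a carbonyl group, as far as the ion pair. The partner carries its aldehyde carbon C1 on the oxygen-containing ring of the chromone, next to the ring carbon that holds a methylpiperazine group; the benzene ring of the chromone bears a chlorine atom, and C1 is bonded to O9 and to its own hydrogen. The neural network potential OrbMol v2 produced the coordinates and energies. As drawn, C1-H3a forms, and Fe3-H3a breaks. H3b stays on Fe3 in both drawings, as does the carbon monoxide, and H5 stays on N5. The end drawing puts a positive charge on the metal and a negative charge on O9. The complex was taken as a singlet throughout.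

The drawing leaves several matters open. How far has H3a gone from Fe3 towards C1 at the transition state? Does the charged oxygen O9 find a partner in the end form? Does H3a part from Fe3 entirely? How much energy does the passage cost, and where does the end form lie?

Take the shape first, point by point. At the start the two molecules make up one complex. No bond lengths are given for the start and the end, as too few were checked. The transfer itself comes next. At the saddle point C1-H3a stands at 1.61 Å, and Fe3-H3a is 1.66 Å at the transition state. On the aldehyde side, O9-C1 is 1.25 Å in the transition state. On the amine side, at the saddle point O9···H5 stands at 1.80 Å, and at the saddle point N5-H5 reads 1.03 Å. Within the pincer, Fe3-N5 is 2.07 Å at the saddle, and Fe3-P7 reads 2.20 Å at the saddle. Fe3-P6 is 2.21 Å at the saddle point, and at the saddle point Fe3-H3b reads 1.54 Å. After the step, the drawing gives C1 a second hydrogen and leaves O9 with a single bond to carbon. The step ends at an ion pair, in which O9 is held by H5 on N5. At the end H3a still bridges to Fe3, although the drawing gives no bond.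

OrbMol v2 approximates ωB97M-V/def2-TZVPD; a small network taught at that level on like steps corrected the electronic energies. Electronic energies include no zero-point energy, and a hydrogen moves in this step. Counting starts at the first minimum, in gas-phase electronic energy. The step passes through a saddle point 8.1 kcal/mol above the start. A single arrangement and conformer of the partners was followed, and a lower one may exist. Counted from the start, the final form is 3.5 kcal/mol higher, and the ion pair faces a return barrier of 4.6 kcal/mol.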